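Two bonds matter in `N#C[C:6]1(C#N)[CH2:2][N:9]1c1ccc(C(F)(F)F)cc1>>N#C[C-:6](C#N)[N+:9](c1ccc(C(F)(F)F)cc1)=[CH2:2]`: C6-C2 and N9-C2. C6-C2 breaks, and N9-C2 rises to a double bond. The starting material is a three-membered ring made of one nitrogen and two carbons. Reading the drawing atom by atom, C6 carries both cyano groups, C2 is a plain methylene, and N9 carries the benzene ring with the trifluoromethyl group. In the product the ring is gone: C2 is a methylene end on N9, N9 bears a formal plus charge, and C6 bears a formal minus charge and keeps both cyano groups. As drawn, from left to right, this step is a ring opening of an aziridine to an azomethine ylide.

A chemist planning around this step wants to know how high the path climbs. Does that height change when the same structures are scored by another method? Does it change when a surrounding medium replaces empty space? And where does the product sit against the reactant? One saddle point can carry several numbers for its barrier, each correct on its own terms. As for the terms, the level is ωB97M-V/def2-TZVP//B3LYP-D3(BJ)/def2-SVP in the gas phase and the energies are given in electronic energy, unless something else is named; a barrier is counted from the reactant at its lowest located minimum.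

On those terms, the calculation places the saddle point at a barrier of 33.2 kcal/mol in electronic energy above the reactant at its lowest located minimum at ωB97M-V/def2-TZVP//B3LYP-D3(BJ)/def2-SVP in the gas phase. Now keep the structures and change the method: with the saddle point and the minima on both sides kept as optimised at B3LYP-D3(BJ)/def2-SVP, the barrier in electronic energy above the reactant at its lowest located minimum in the gas phase comes to 25.0 kcal/mol at B3LYP-D3(BJ)/def2-SVP, 33.2 kcal/mol at M06-2X/6-311+G(d,p), 33.9 kcal/mol at M06-2X/6-31G(d) and 33.2 kcal/mol at ωB97M-V/def2-TZVP. Measured against the method that produced the geometries, going from B3LYP-D3(BJ)/def2-SVP to M06-2X/6-311+G(d,p)//B3LYP-D3(BJ)/def2-SVP, in electronic energy in the gas phase, raises the barrier, counted from the reactant at its lowest located minimum, by 8.3 kcal/mol. The remaining comparison of this kind runs as follows: going from B3LYP-D3(BJ)/def2-SVP to M06-2X/6-31G(d)//B3LYP-D3(BJ)/def2-SVP, in electronic energy in the gas phase, raises the barrier, counted from the reactant at its lowest located minimum, by 8.9 kcal/mol.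

The surrounding medium comes last, with four settings to go through. With the polar solvent in the one model, going from the gas phase to a conductor-like polarizable continuum model of acetonitrile at B3LYP-D3(BJ)/def2-SVP, in electronic energy, lowers the barrier, counted from the reactant at its lowest located minimum, by 2.1 kcal/mol. In the other model of that solvent, going from the gas phase to the SMD (solvation model based on density) continuum model of acetonitrile at B3LYP-D3(BJ)/def2-SVP, in electronic energy, lowers the barrier, counted from the reactant at its lowest located minimum, by 2.0 kcal/mol. Turning to the second solvent, going from the gas phase to a conductor-like polarizable continuum model of toluene at B3LYP-D3(BJ)/def2-SVP, in electronic energy, moves the barrier, counted from the reactant at its lowest located minimum, by 1.0 kcal/mol, which counts as about the same. Its remaining setting completes the set: going from the gas phase to the SMD (solvation model based on density) continuum model of toluene at B3LYP-D3(BJ)/def2-SVP, in electronic energy, lowers the barrier, counted from the reactant at its lowest located minimum, by 1.2 kcal/mol.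

That leaves the far end of the path. The step has a reaction energy of 0.0 kcal/mol in electronic energy between the minima at the two ends of the path at B3LYP-D3(BJ)/def2-SVP in the gas phase. It also has a reaction energy of 8.1 kcal/mol in electronic energy between the minima at the two ends of the path at ωB97M-V/def2-TZVP//B3LYP-D3(BJ)/def2-SVP in the gas phase.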